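`C=C[S:3]CC.C[C:7](=[O:8])[O:5][OH:6]>>C=C[S@:3](CC)=[O:6].C[C:7]([OH:8])=[O:5]`

Between the bond joining the two oxygen atoms of the peracid and the bond from its outer oxygen to hydrogen, which has come furthest at the transition state?

An ethyl vinyl sulfide meets peracetic acid, and the products are the sulfoxide and acetic acid. As drawn, S3-O6 and H6-O8 form, while O6-H6 and O6-O5 break. In the calculation at either end of the path the molecules lie side by side in one complex.

Reactant end of the path, transition state, product end: in that order, the Wiberg orders (IAO basis, at B3LYP-D3(BJ)/def2-SVP) of the bonds that change: S3-O6 0.01, 0.46, 1.10; H6-O8 0.05, 0.15, 0.67; O6-H6 0.78, 0.71, 0.19; O6-O5 0.97, 0.47, 0.00; O5-C7 1.07, 1.33, 1.68; C7-O8 1.77, 1.58, 1.20.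

O6-O5 is the peroxide bond of the peracid, and O6-H6 ties the hydrogen to the outer oxygen of that same group; among the bonds that form or break the one furthest along at the transition state is O6-O5, which breaks, at 52% of its change in bond order; the one least far along is O6-H6, which breaks, at 11%.

In the mode that belongs to the single imaginary frequency of 327i cm-1 at the transition state, S3-O6 and O6-O5 have the largest shares of the stretching of the four forming and breaking bonds: 49% and 47%.

The IAO charges on the named atoms, at B3LYP-D3(BJ)/def2-SVP, in e, again at the reactant end of the path, the transition state and the product end: S3 0.16, 0.47, 1.04; O6 -0.34, -0.48, -0.83; H6 0.35, 0.34, 0.34; O5 -0.17, -0.36, -0.52; C7 0.52, 0.52, 0.53; O8 -0.44, -0.52, -0.48.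

O5 is the peroxide oxygen attached to the carbonyl carbon C7, and in the acetic acid drawn on the right it is the doubly bonded oxygen; among the named atoms O5 has become more negative by 0.19 e on the way to the transition state, more than any other.

S3 is the sulfide sulfur, sitting between the vinyl group and the ethyl group, and in the product it carries the new oxygen of the sulfoxide; on the way to the transition state S3 has become more positive by 0.31 e: the largest such shift among the named atoms.

Added up over the changing bonds that end at one atom, the Wiberg orders at the reactant end of the path, at the transition state and at the product end come to: O5 (O6-O5 and O5-C7): 2.04, 1.80, 1.68, at the transition state neither lowest nor highest by as much as 0.10.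

For the oxygen transfer from the peracid to the sulfur, the calculation gives a barrier in electronic energy above the separated molecules at ωB97M-V/def2-TZVP//B3LYP-D3(BJ)/def2-SVP in the gas phase that comes to 16.6 kcal/mol.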